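`n12c(cc(c1c[c:6]([c:9]([n:4]2)-[c:2]1[cH:5]c(C)c(c[c:3]1[CH3:8])C)[CH3:1])C(CC)CC)C`
`[c:12]1([CH3:10])c(C)c(N2CCC(NC(=O)Nc3cnccc3)CC2)n[n:13][c:14]1-[c:17]1[n:16]([CH3:15])nc[cH:18]1`

Begin with the rings and how they are joined. In the first drawing a pyrrole ring and a pyridazine ring are fused, sharing a bond from a ring nitrogen to a ring carbon. The pyrrole part carries a methyl group and a branched alkyl group, and a single bond, C2-C9, ties the pyridazine part to a benzene ring with further methyl groups. Here it is, case A: `n12c(cc(c1c[c:6]([c:9]([n:4]2)-[c:2]1[cH:5]c(C)c(c[c:3]1[CH3:8])C)[CH3:1])C(CC)CC)C`. In the second drawing a pyridazine ring carries a piperidine ring, and that piperidine leads through a urea link to a pyridine ring. The bond C14-C17 ties the pyridazine to a pyrazole ring. Here is case B: `[c:12]1([CH3:10])c(C)c(N2CCC(NC(=O)Nc3cnccc3)CC2)n[n:13][c:14]1-[c:17]1[n:16]([CH3:15])nc[cH:18]1`.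

Each shows a rotation around the bond that joins two aromatic rings, through the flat form. What is alike at the moving part? Each axis is a single bond from a carbon of a pyridazine ring to a carbon of a second aromatic ring. What differs there? That second ring is six-membered in case A and five-membered in case B. Both geometries and energies were computed with OrbMol v2, a neural network potential. As you read on, ask which neighbours meet when the rings pass each other.

Take case A first. What sits beside its axis? Of the four atoms beside the axis of case A, C5 bears a hydrogen, C3 bears a methyl group, N4 is bare and C6 bears a methyl group. Now follow the turn. At the top of the barrier C3 of case A faces N4 and C5 faces C6. At the top of the barrier the twist of one ring against the other of case A comes to 0°; it is about 75° in the starting form and about 70° in the final form. The dihedral angle C3-C2-C9-C6 of case A measures 180° at the top of the barrier. Which contacts does that pass create? At the top of the barrier, where C3 of case A meets N4, H8···N4 is down to 2.47 Å. At the top of the barrier, where C5 of case A meets C6, H5···H1 is down to 1.94 Å. What do the bond and the angle do meanwhile? C2-C9 of case A moves from 1.49 Å through 1.51 Å at the top of the barrier to 1.49 Å. The angle C2-C9-C6 of case A reads 126° at the top of the barrier, against 120° in the starting form and 120° in the final form. The measure is gas-phase electronic energy, from the first minimum. On that scale you find a barrier of 10.6 kcal/mol for case A. A single starting conformer stands behind each barrier. End minus start of case A is 0.1 kcal/mol, too little to call one the lower. The potential imitates ωB97M-V with def2-TZVPD.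

Now go to case B. Which neighbours flank this bond? Of the four atoms beside the axis of case B, N13 is bare, C12 bears a methyl group, C18 bears a hydrogen and N16 bears a methyl group. At the top of the barrier C12 of case B faces C18 and N13 faces N16. The twist about C14-C17 of case B goes from about 45° in the starting form to 2° at the top of the barrier and to about 45° in the final form. The torsion angle C12-C14-C17-N16 of case B is 177° at the top of the barrier. And the contacts here? Where C12 of case B passes C18, H10···H18 closes to 2.06 Å at the top of the barrier. Where N13 of case B passes N16, N13···H15 closes to 2.56 Å at the top of the barrier. What about the frame? C14-C17 of case B is 1.47 Å in the starting form, 1.48 Å at the top of the barrier and 1.47 Å in the final form. The angle N13-C14-C17 of case B is 115° at all three points. The same scale gives a barrier of 3.5 kcal/mol for case B. The end of case B lies at 0.6 kcal/mol against the start, which counts as level. A single saddle point was found for each molecule, and others may exist.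

Set the two cases side by side, then. Case A has the higher barrier, 7.1 kcal/mol above that of case B. Look back at the drawings: the fused pyrrole ring with its alkyl groups in case A and the piperidine arm in case B lie away from the axis. The molecules differ in more than the groups beside the axis.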